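The reaction as drawn, `c1cccc(Nc2[c:9]([O-:6])c3c(cc2)cccc3)c1.[CH3:4][Br:3]>>c1c([c:9](c2c(cccc2)c1)[O:6][CH3:4])Nc1ccccc1.[Br-:3]`, places a negative charge on O6, which is bonded to C9, a carbon of a naphthalene ring system. One ring neighbour of C9 bears a phenylamino group, and the other is a ring-fusion carbon. The partner holds a methyl carbon, C4, bonded to Br3. Between the two sides O6-C4 forms and C4-Br3 breaks. In the product O6 carries the methyl group, and Br3 stands apart as bromide. The step is a substitution of halide by an aryloxide. How high is the saddle point between these two sides, and what becomes of that height when the kind of energy or the zero of the count is changed? The source of the energies and structures is a neural network potential named OrbMol v2. In what follows, barriers start from the separated molecules, in gas-phase electronic energy, except where stated. For this step the calculation finds a 5.8 kcal/mol barrier in electronic energy above the separated molecules. What happens to this number once vibrations enter? The treatment of low modes after Grimme gives each vibration an entropy between that of a harmonic oscillator and that of a free rotor, closer to the rotor the softer the vibration, while zero-point energy and enthalpy stay harmonic. With that treatment this step shows an 18.1 kcal/mol barrier in free energy (1 atm, 298 K, Grimme's treatment of low modes) above the separated molecules. On the scale of free energy, the barrier counted from the separated molecules lies 12.3 kcal/mol higher than in electronic energy. From where is the barrier counted? Two partners offer two zeros: the molecules apart, or the two held together in one structure. Taken from the second zero, the same saddle point shows a 16.1 kcal/mol barrier in electronic energy above the complex of both partners. The electronic barrier is 10.3 kcal/mol higher from the complex of both partners than from the separated molecules. The corresponding figure for the second zero in the other kind of energy is a 17.1 kcal/mol barrier in free energy above the two partners' complex. The barrier belongs to a single initial conformer. The potential approximates ωB97M-V in def2-TZVPD.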